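Let us start with what the forecaster has on the board and what it lacks. It has the two drawn structures, the list of bonds that change, and the level and medium of the calculation to come. It has no energy, no distance and no bond order. The reactant is `C=[C:9]1[C:1](=O)C[CH:4]=[C:2]1O`, a five-membered ring that carries a ketone at C1, an exocyclic methylene group on C9 and a hydroxyl group on C2. The product is `C=[C:9]=[C:2](O)[CH:4]1C[C:1]1=O`. Reading one into the other, C1-C9 breaks and C1-C4 forms. In the drawings C2-C9 rises to a double bond and C2-C4 drops to a single bond. C1 lets go of C9 and attaches to C4, while C2 stays between the two. What remains is a three-membered ring with the ketone, and next to it a chain of cumulated double bonds that bears the hydroxyl group.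

Now the reasoning from the drawings alone. The forecaster reasoned that the small ketone ring in the product would be costly to build. It thought that the enol would give up its conjugation with the exocyclic alkene on the way to the cumulated chain. To the forecaster the reactant was a comfortable conjugated system, so the step should run steeply up in energy. From that it inferred that the transition state should lie toward the product side, with the forming bond expected to be drawn in already and the breaking bond expected to be stretched beyond it. The forecaster argued that a shift of this kind inside a small ring could not easily reach a favourable orbital arrangement, and that this should push the barrier up further.

We turn to the optimised saddle point, where the reacting atoms C1, C9, C2 and C4 make a ring of four atoms. For the bond that closes the small ring, we find a C1-C4 distance of 1.69 Å at the transition state, against a C1-C4 distance of 1.48 Å at the product end of the path. The blind forecast of 2.05 Å for C1-C4 at the transition state was 0.36 Å too long. The bond that opens the old ring starts with a C1-C9 distance of 1.51 Å at the reactant end of the path, and at the saddle point it shows a C1-C9 distance of 2.07 Å at the transition state. On this second distance, the forecast of 2.25 Å for C1-C9 was 0.18 Å too long.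

How far have the bonds come at that point? A word on terms before we answer: by bond order is meant the Wiberg bond order in the IAO basis, by charge the IAO charge, at B3LYP-D3(BJ)/def2-SVP. The calculation finds that C1-C4 stands at 69% of its change in bond order at the transition state, and that C1-C9 stands at 63% of its change in bond order. We also note that on average the two forming and breaking bonds stand at 66% of their change in bond order. As for where the saddle point lies on the path, the blind forecast that the transition state would be late holds: this is a late transition state.

That leaves the height of the climb, and we fix the convention for it now: barriers are counted from the minimum at the reactant end of the path; unless something else is named they are given in electronic energy, in the gas phase, at ωB97M-V/def2-TZVP//B3LYP-D3(BJ)/def2-SVP. The end points of the path are separated by a reaction energy of 58.9 kcal/mol in electronic energy between the minima at the two ends of the path at ωB97M-V/def2-TZVP//B3LYP-D3(BJ)/def2-SVP in the gas phase. For the climb itself the computed result is a barrier of 88.5 kcal/mol in electronic energy above the minimum at the reactant end of the path at ωB97M-V/def2-TZVP//B3LYP-D3(BJ)/def2-SVP in the gas phase. The blind forecast of 49.0 kcal/mol for the barrier in electronic energy above the minimum at the reactant end of the path at ωB97M-V/def2-TZVP//B3LYP-D3(BJ)/def2-SVP in the gas phase was 39.5 kcal/mol too low.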